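`Fc1ccc([N:1]=[N+:5]=[N-:8])cc1.C[C:4]#[C:7]C(F)(F)F`

Two bonds have to be made, N1-C4 and N8-C7, and no bond is drawn as breaking outright: `Fc1ccc([N:1]=[N+:5]=[N-:8])cc1.C[C:4]#[C:7]C(F)(F)F>>C[c:4]1[n:1](-c2ccc(F)cc2)[n:5][n:8][c:7]1C(F)(F)F`. The molecule on the left is an aryl azide, a chain of three nitrogens, N1, N5 and N8, attached through N1 to a benzene ring. As drawn, N5 carries the formal plus charge, N8 the formal minus charge, and N1 is neutral. The molecule on the right is an alkyne, with C4 and C7 joined by the triple bond. The product is a triazole, a five-membered ring with three nitrogens in a row and two carbons side by side, and it is drawn with no formal charges.

The step drawn here, read from left to right, is a 1,3-dipolar cycloaddition of an azide to an alkyne.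

Now the reacting atoms, one at a time. N1 holds the aryl group, a para-fluorophenyl group: the fluorine stands on the ring carbon opposite the one bonded to N1. N5, in the middle of the chain, and N8, at its end, carry no substituent, in the azide or in the product. C4 bears a methyl group and C7 a trifluoromethyl group, so the two ends of the triple bond differ, just as the two ends of the azide chain do.

The pairing drawn here joins the substituted nitrogen N1 to the methyl-bearing carbon C4, and the bare terminal nitrogen N8 to C7, the carbon with the trifluoromethyl group. Walking round the product ring gives N1, N5, N8, C7, C4 and back to N1. That places the aryl group on N1 and the methyl group on C4 on neighbouring ring atoms. The trifluoromethyl group on C7 has N8 on one side and C4 on the other.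

C4 starts with two neighbours, the methyl carbon and C7, and ends with three, N1 being the new one. C7 likewise gains N8 as its third neighbour. C4-C7 is a triple bond in the alkyne and a ring bond between the two substituted carbons in the product. N5-N8 is the end bond of the azide chain and a ring bond in the product. The methyl group, the trifluoromethyl group and the fluorine all keep their bonds, and the benzene ring stays as it is, attached to N1.

A bond's progress is the share made of its change in Wiberg bond order from end to end of the path; the energies, electronic, in the gas phase, at B3LYP-D3(BJ)/def2-SVP, count from the complex of the two partners.

20.8 kcal/mol up to the saddle point, -64.4 kcal/mol from end to end of the path.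

The saddle point in numbers: N1-C4 2.26 Å (bond order 0.25) and N8-C7 2.12 Å (bond order 0.30).

At the saddle point the two forming bonds have come 21% of their way on the mean; its class, 204 steps computed alike, has a median of 22%, with eight of ten from 21% to 24%: this step lies at the lower edge of that span, within a point of its end.

Cut in two at their median reaction energy, -66.6 kcal/mol, these steps stand so: the more downhill half has its saddle points at a median of 21%, the other half at 22%: within a point of each other: in this class the two halves do not part; this step is of the less downhill half.

Three classes computed alike, in the order of their median reaction energies, each with that median and with the median of how far the bonds have come at its saddle points: this step's own class, 204 steps: -66.6 kcal/mol, 22%; 237 steps of the kind a four-electron ring opening of a 2H-oxete: -27.4 kcal/mol, 49%; 38 steps of the kind a [2,3] rearrangement of an allyl sulfinate to an allyl sulfone: +3.2 kcal/mol, 46%.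

A next step of this step's class has 2 points to allow for around the class's median: eight of ten or more of its steps keep within that. At the more reliable ωB97M-V/def2-TZVP the median reaction energy for the [2,3] rearrangement of an allyl sulfinate to an allyl sulfone would be about -11 kcal/mol in place of +3.2 kcal/mol, so over half of the steps counted for it are downhill, not uphill.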